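`CC(C)/[CH:6]=[S+:8]/[O-:3].NC(=O)[CH:2]=[CH2:9]>>CC(C)[C@H:6]1[S:8][O:3][CH2:9][C@@H:2]1C(N)=O`

`CC(C)/[CH:6]=[S+:8]/[O-:3].O=C[CH:2]=[CH2:9]>>CC(C)[C@H:6]1[S:8][O:3][CH2:9][C@@H:2]1C=O`

Each of the two reactions drawn here, read from left to right, is a 1,3-dipolar cycloaddition of a sulfine (a thiocarbonyl oxide) to an alkene.

Both reactions start from the same sulfine: C6 carries an isopropyl group and one hydrogen and is double-bonded to S8, and S8 in turn bears O3, with a formal positive charge on S8 and a formal negative charge on O3. Both alkenes have the double bond C2-C9, with C9 as an unsubstituted methylene end. In each reaction two bonds form, C6-C2 and O3-C9, while C6-S8 drops to a single bond and C2-C9 drops to a single bond. No bond is drawn as broken outright. The one group that is changed sits on C2. The carbamoyl member has a carbonyl carbon bearing an amino group there, in acrylamide; the formyl member has a carbonyl carbon bearing a hydrogen there, in acrolein. In both, the group is attached directly to an atom that forms one of the new bonds. Each product is a neutral, saturated five-membered ring running C6, S8, O3, C9, C2 and back to C6, with sulfur and oxygen adjacent. The isopropyl group stands on C6 and the changed group on the neighbouring C2.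

All barriers here are electronic energies in the gas phase; which barrier is the lower is said only for gaps over 1.0 kcal/mol; one set of geometries, from B3LYP-D3(BJ)/def2-SVP, serves both levels; the zero of both barriers is the separated molecules.

The barriers at B3LYP/def2-SVP are 15.1 kcal/mol for the carbamoyl member and 13.1 kcal/mol for the formyl member; the formyl member's is the lower by 2.0 kcal/mol.

The carbamoyl member comes to a barrier of 5.2 kcal/mol at B3LYP-D3(BJ)/def2-SVP, the formyl member to one of 4.2 kcal/mol: 1.0 kcal/mol apart, and so too close to call.

Going from B3LYP/def2-SVP to B3LYP-D3(BJ)/def2-SVP, the barrier of the carbamoyl member moves by -9.9 kcal/mol, that of the formyl member by -8.9 kcal/mol; taken as the formyl member's barrier less the carbamoyl member's, the gap is -2.0 kcal/mol at B3LYP/def2-SVP and -1.0 kcal/mol at B3LYP-D3(BJ)/def2-SVP, a move of 1.0 kcal/mol.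

Across 436 counted pairs of 356 reactions in this class, a gap moves by 0.6 kcal/mol in the median where a barrier moves by 10.2 kcal/mol (sizes alone), and by 1.1 kcal/mol or less in eight pairs of ten; the order that is called at B3LYP/def2-SVP, in 280 pairs, stands at B3LYP-D3(BJ)/def2-SVP in 250, is turned round in none and is too close to call in 30; this pair is among those counted.

For a further pair of this class, the gap at B3LYP-D3(BJ)/def2-SVP is usually found within 1.1 kcal/mol of the gap at B3LYP/def2-SVP; against a gap's 0.6 kcal/mol, a barrier's own median move is 10.2 kcal/mol: twice as much or more; these numbers leave aside how near either level comes to the truth.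

Worked on this pair: a move of 1.0 kcal/mol, within the 1.1 kcal/mol that eight of ten keep; the pair's order, called at B3LYP/def2-SVP, comes too close to call at B3LYP-D3(BJ)/def2-SVP.

How often such an estimate holds was counted on some computed cases of the class; for further cases it may hold less often.

Oxidised sulfur needs a larger basis than def2-SVP. B3LYP-D3(BJ)/def2-SVP puts the barriers too low: on the same geometries ωB97M-V/def2-TZVP gives 17.0 kcal/mol for the carbamoyl member and 16.1 kcal/mol for the formyl member.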